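The forecaster saw the structures, the two carbon-nitrogen bonds that break, the level and the medium, and it saw no number of the calculation: no energy, no length, no bond order. The reaction in front of it was `CC(C)[C@@H]1[C@H](C)[C@@H:1]2[CH:3]=[CH:4][C@H:9]1[N:5]=[N:7]2>>CC(C)[C@@H]1[C@H](C)[CH:1]=[CH:3][CH:4]=[CH:9]1.[N:7]#[N:5]`.

As drawn, from left to right, this step is a retro-Diels-Alder loss of dinitrogen from the bicyclic adduct of an azine and an alkene.

What do the structures show? C1 and C9 are the two bridgeheads of a bicycle, and three bridges of two atoms each link them. One bridge is the alkene C4-C3, with C3 on C1 and C4 on C9. Another is the azo unit N7-N5, with N7 on C1 and N5 on C9. The third bridge is saturated: a carbon bearing a methyl group stands next to C1, and a carbon bearing an isopropyl group stands next to C9. Two bonds break, C1-N7 and N5-C9. On the right side of the arrow, C1-C3 and C9-C4 are drawn double and C4-C3 is drawn single. The ring that remains has six atoms and two drawn double bonds, and it keeps both alkyl groups. The two nitrogens leave as dinitrogen.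

From these structures, the loss of a very stable triple-bonded molecule should release a great deal of free energy. The forecaster concluded that a step so strongly downhill should have an early transition state. An early transition state should leave C1-N7 and N5-C9 stretched only in part and the diene only partly developed. The forecaster expected N5-C9 to stretch very slightly further than C1-N7 with the isopropyl group next to C9. The forecaster argued that a bicycle already carrying the alkene should lose its azo bridge readily. It reasoned that the methyl and isopropyl groups would lower the barrier a bit if anything.

How far have the two carbon-nitrogen bonds stretched at the saddle point? The optimised bicycle has C1-N7 measuring 1.52 Å at the reactant end of the path and N5-C9 measuring 1.52 Å. The calculation places the transition state at C1-N7 measuring 1.82 Å at the transition state; the forecast of 2.08 Å for C1-N7 is 0.26 Å longer than the calculated value. On the side of the isopropyl group comes N5-C9 measuring 1.83 Å; the forecast of 2.11 Å for N5-C9 is 0.28 Å longer than the calculated value.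

What do the bonds look like in electronic terms at that point? By bond order is meant the Wiberg bond order in the IAO basis, by charge the IAO charge, at B3LYP-D3(BJ)/def2-SVP. The bond order of C1-N7 at the transition state, 0.59, and that of N5-C9, 0.58, are about the same. In the carbon bridge the transition state shows a bond order of 1.26 for C1-C3 at the transition state, a bond order of 1.26 for C9-C4 and a bond order of 1.57 for C4-C3. The two nitrogens are joined by a bond order of 2.32 for N7-N5.

How is charge spread over the four atoms of the breaking bonds? For the nitrogens the bicycle has -0.11 e on N7 at the reactant end of the path and -0.10 e on N5. At the saddle point stand -0.08 e on N7 at the transition state and -0.08 e on N5. For the bridgehead carbons the bicycle has -0.05 e on C1 at the reactant end of the path and -0.06 e on C9. At the saddle point stand -0.07 e on C1 at the transition state and -0.07 e on C9.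

Where on the way from bicycle to products does the saddle point lie? The path has a single stage. Along the path N5-C9 and C1-N7 change together. C1-N7 has covered 37% of the way to its product bond order at the transition state, and N5-C9 has covered 37% of the way to its product bond order. N5-C9 and C1-N7 are about equally far along at the transition state. The two breaking bonds have made 37% of their change in bond order on average at the transition state. The blind forecast that the transition state would be early holds: this is an early transition state.

Now the energies. Unless the sentence names something else, read every energy as free energy (low modes after Grimme, 1 M) at ωB97M-V/def2-TZVP on geometries from B3LYP-D3(BJ)/def2-SVP in the gas phase and every barrier as measured from the minimum at the reactant end of the path. Going over to the diene and dinitrogen, the step has a -48.2 kcal/mol reaction energy at ωB97M-V/def2-TZVP//B3LYP-D3(BJ)/def2-SVP in the gas phase, in free energy (low modes after Grimme, 1 M), between the minima at the two ends of the path.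

The remaining question is the height of the pass. The climb comes out as an 8.3 kcal/mol barrier at ωB97M-V/def2-TZVP//B3LYP-D3(BJ)/def2-SVP in the gas phase, in free energy (low modes after Grimme, 1 M), above the minimum at the reactant end of the path. The blind forecast of 22.0 kcal/mol for the barrier in free energy (low modes after Grimme, 1 M) above the minimum at the reactant end of the path at ωB97M-V/def2-TZVP//B3LYP-D3(BJ)/def2-SVP in the gas phase lies 13.7 kcal/mol over the calculated value.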